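What is the barrier of the step `[H]/N=[C:3](/[NH2:7])[CH2:2][C:8](C=O)=[CH2:6]>>O=C[C:8]([CH3:6])=[CH2:2].N=[C:3]=[NH:7]`, and what does its transition state look like?

The forecaster could see the drawn structures, the bonds that change, the level of theory and the medium; it could see no number of the calculation. It had no energy, no length and no bond order to go on. The structures show this much. H7 sits on N7, and N7 is bonded to C3, which also bears a second nitrogen through a double bond. C3 is joined to the methylene carbon C2, and C2 is joined to C8. C8 carries the formyl group and is doubly bonded to the methylene end C6. The reacting atoms H7, N7, C3, C2, C8 and C6 form a ring of six atoms. Two bonds break, N7-H7 and C2-C3, and one forms, C6-H7. C3-N7 rises to a double bond, C2-C8 rises to a double bond, and C8-C6 drops to a single bond. The products are the enal `C=C(C)C=O` and the carbodiimide `N=C=N`.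

The forecaster thought of the step as a retro-ene fragmentation. It reasoned that the main cost would lie in C2-C3, which would have to be substantially broken before the new bond to hydrogen and the new pi system were well formed. The forecaster expected relief from three sources: a polar N7-H7 bond that should hand over its hydrogen readily, the stability of the cumulated product, and the conjugation of the enal, though counting this last as a gain was a mistake, since the reactant is already a conjugated enal. Two things should work the other way. The formyl group on C8 should make C6 a weaker hydrogen acceptor, and the loss of the amidine conjugation should go unpaid until the end of the cumulene's formation. From this balance the forecaster inferred one figure for the barrier. The forecaster pictured a stretched N7-H7 and an elongated C2-C3 at the saddle point, and it guessed one length for each. It expected the transition state to be central, because the step should cost energy overall and the carbon-carbon cleavage should be the rate-limiting motion.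

Now the calculation. Barriers are counted from the minimum at the reactant end of the path; unless something else is named they are given in electronic energy, in the gas phase, at ωB97M-V/def2-TZVP//B3LYP-D3(BJ)/def2-SVP. For the step as a whole the computed profile has a reaction energy in electronic energy between the minima at the two ends of the path at ωB97M-V/def2-TZVP//B3LYP-D3(BJ)/def2-SVP in the gas phase that comes to 17.5 kcal/mol. As to the height of the saddle point, on the geometries optimised at B3LYP-D3(BJ)/def2-SVP, the saddle point's and those of the minima on both sides, the barrier in electronic energy above the minimum at the reactant end of the path in the gas phase comes to 57.0 kcal/mol at B3LYP-D3(BJ)/def2-SVP, 63.4 kcal/mol at M06-2X/def2-TZVP and 65.1 kcal/mol at ωB97M-V/def2-TZVP. The blind forecast of 40.0 kcal/mol for the barrier in electronic energy above the minimum at the reactant end of the path at ωB97M-V/def2-TZVP//B3LYP-D3(BJ)/def2-SVP in the gas phase came out 25.1 kcal/mol too low.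

The migrating hydrogen comes next. The path starts with N7-H7 at 1.01 Å at the reactant end of the path, and the optimised saddle point has N7-H7 at 1.39 Å at the transition state. The forecast of 1.30 Å for N7-H7 came out 0.09 Å too short, which counts as a hit.

In the carbon skeleton, the reactant minimum has C2-C3 at 1.53 Å at the reactant end of the path, and the saddle point has C2-C3 at 2.07 Å at the transition state. The forecast of 2.08 Å for C2-C3 came out 0.01 Å too long, which counts as a hit.

For the bond that receives the hydrogen, the optimised structures have C6-H7 at 1.32 Å and C6-H7 at 1.10 Å at the product end of the path.

How far has each bond come? Charges are IAO charges and bond orders are Wiberg bond orders in the IAO basis, at B3LYP-D3(BJ)/def2-SVP. On this scale the three bonds made and broken show a bond order of 0.51 for C6-H7 at the transition state, a bond order of 0.38 for N7-H7 and a bond order of 0.41 for C2-C3. The bond order of N7-H7 at the transition state, 0.38, and that of C2-C3, 0.41, are about the same. The other three ring bonds show a bond order of 1.56 for C3-N7 at the transition state, a bond order of 1.44 for C2-C8 and a bond order of 1.27 for C8-C6. Measured against both ends of the path, C6-H7 has made 54% of its change in bond order; N7-H7 has made 58% of its change in bond order; C2-C3 has made 58% of its change in bond order. The three forming and breaking bonds have made 57% of their change in bond order on average, and C6-H7, N7-H7 and C2-C3 are about equally far along at the transition state. The path has a single stage.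

Now the position on the path. The blind forecast that the transition state would be central holds: the saddle point is central.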